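Question: for the step `N#[C:6][CH:2](CN[CH:3]=[O:1])[CH3:5]>>N#[C:6][CH:3](NC[CH:2]=[CH2:5])[OH:1]`, say which bonds change, describe the transition state, and give the barrier in both directions.

How does a cyano group change its carbon while a hydrogen changes from carbon to oxygen within one molecule?

The reactant `N#[C:6][CH:2](CN[CH:3]=[O:1])[CH3:5]` has a formamide group, whose carbon C3 is double-bonded to O1 and bonded to the nitrogen. That nitrogen is joined by a methylene group to C2. C2 also bears the cyano carbon C6 and the methyl carbon C5, and H5 is one of the hydrogens on C5. In the product `N#[C:6][CH:3](NC[CH:2]=[CH2:5])[OH:1]` the cyano group sits on C3, O1 bears the former H5 as a hydroxyl group, and C2 and C5 are the two ends of a terminal alkene.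

Four bonds are made or lost between the two drawings. C3-C6 forms and O1-H5 forms. C2-C6 breaks and C5-H5 breaks. Beside these, C2-C5 rises to a double bond, and C3-O1 drops to a single bond. The six reacting atoms O1, C3, C6, C2, C5 and H5 form a ring of six atoms at the transition state.

How long are the four bonds in that ring? The calculation gives 1.88 Å for C3-C6 and 1.13 Å for O1-H5 and 1.78 Å for C2-C6 and 1.52 Å for C5-H5 at the transition state.

How far has each bond changed at the saddle point? To read such figures one note is needed: the bond orders are of Wiberg's kind, in the IAO basis and the charges are IAO charges, at B3LYP-D3(BJ)/def2-SVP on the data set's geometries. For the hydrogen, held between C5 and O1, the calculation finds that C5-H5 has made 68% of its change in bond order at the transition state, and O1-H5 has made 65% of its change in bond order. On that pair, C5-H5 and O1-H5 are about equally far along at the transition state. For the cyano carbon, held between C2 and C3, it finds that C2-C6 has made 41% of its change in bond order at the transition state, and C3-C6 has made 49% of its change in bond order. Setting the hydrogen's side against the bond that releases the cyano group, at the transition state, C2-C6 is less advanced than C5-H5. The two bonds that change their order without forming or breaking show a C2-C5 bond order of 1.31 at the transition state and a C3-O1 bond order of 1.25.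

Does the saddle point look like the reactant or like the product? Across the ring, the four forming and breaking bonds have made 56% of their change in bond order on average at the transition state, and the saddle point is central.

How high is the barrier? On the energies, what follows is electronic energy at B3LYP-D3/TZVP in the gas phase wherever nothing else is named, with each barrier counted from the reactant as the data set optimised it on its own. The RGD1 data set reports no path followed from this saddle point at a DFT level; it assigned the saddle point to this reaction with a trained classifier; the energies, at B3LYP-D3/TZVP, are the set's own, and the bond orders and charges are ours, at B3LYP-D3(BJ)/def2-SVP on the set's geometries. The calculation gives a 97.7 kcal/mol barrier in electronic energy at B3LYP-D3/TZVP in the gas phase (above the reactant as the data set optimised it on its own). How do the two sides compare? It gives a 37.6 kcal/mol reaction energy in electronic energy at B3LYP-D3/TZVP in the gas phase (between the molecules of the two sides, each as the data set optimised it on its own). For the way back it gives a reverse barrier of 60.0 kcal/mol in electronic energy at B3LYP-D3/TZVP in the gas phase (above the product as the data set optimised it on its own).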